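In `[Cl:6][C:1][Cl:2].CC(C)(CC#N)[C:7]#[CH:5]>>CC(C)(CC#N)[C:7]1=[CH:5][C@@:1]1([Cl:6])[Cl:2]` the bonds to make are C1-C5 and C1-C7, and C5-C7, a triple bond on the left, has to end up a double bond. As drawn, from left to right, this step is an addition of a singlet carbene to an alkyne (a cyclopropene forms). As drawn, no bond is broken outright. The left side holds two molecules. One is dichlorocarbene: C1 has two neighbours, Cl6 and Cl2, and bears no hydrogen. The other is a terminal alkyne, with C5 as its end carbon, bearing one hydrogen, and C7 as its inner carbon. C7 carries a carbon with two methyl groups and a methylene group on it, and that methylene bears the cyano group. The right side holds one molecule, a dichlorocyclopropene, whose three-membered ring is C1, C5 and C7. C1 is the ring carbon with four neighbours, the two chlorines among them; C5 is the ring carbon with the hydrogen, and C7 is the ring carbon with the side chain from the alkyne. Only the level of the energy changes: the geometries are those of B3LYP-D3(BJ)/def2-SVP; by reaction energy is meant the difference between the separate, relaxed molecules of the two sides; all energies are electronic energies in the gas phase. This step's reaction energy reads -73.7 kcal/mol at B3LYP-D3(BJ)/def2-SVP and -67.7 kcal/mol at ωB97M-V/def2-TZVP; that is a shift of +6.0 kcal/mol. Over 239 counted steps of this class, the same change of level shifts the reaction energy by +6.1 kcal/mol in the median, by +5.0 kcal/mol to +7.3 kcal/mol in eight of ten; this step is among those counted and lies inside that span. With a further step of this class in hand, the reaction energy at ωB97M-V/def2-TZVP is estimated as the one at B3LYP-D3(BJ)/def2-SVP plus 6.1 kcal/mol, with a margin of 1.2 kcal/mol, that span's farthest reach from its median; that margin is on the change of level alone. For this step the rule yields -73.7 kcal/mol plus 6.1 kcal/mol, that is -67.6 kcal/mol; the calculation at ωB97M-V/def2-TZVP has -67.7 kcal/mol, 0.1 kcal/mol away, inside the margin.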